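A: The forecaster had the structures, the bonds that change, the level and the medium; it had no number from the calculation. The step it looked at is `CC[B:3](CC)[CH2:9]/[CH:6]=[CH:2]/Cl>>CC[B:3](CC)[C@H:2](Cl)[CH:6]=[CH2:9]`.

B: What can be read off that drawing?

A: In the reactant, B3 is bonded to two ethyl groups and to C9, and C2 carries the chlorine. In the product, B3 sits on C2, which still carries the chlorine, and C9 is a terminal methylene end. B3-C2 forms and B3-C9 breaks, while C9-C6 rises to a double bond and C6-C2 drops to a single bond.

B: What do we call the step?

A: The step drawn here, read from left to right, is a 1,3-borotropic shift of an allylboron compound.

B: How did the forecaster reason from there?

A: The forecaster reasoned that the empty p orbital on boron would make the shift easy. It pictured boron bridging C9 and C2 in a compact arrangement with no ionic intermediate. It expected the electron pair of the stretching bond to feed the developing pi system while the alkene pi electrons reached toward boron.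

B: What would push the barrier up?

A: The forecaster argued that the two ethyl groups should raise it a little by weakening the Lewis acidity of boron. The forecaster thought the chlorine on C2 would raise it further by pulling electron density from the carbon that must reach for boron.

B: Where did that leave the transition state?

A: The forecaster inferred a barrier from these effects. It guessed a length for each bond to boron and expected B3-C2 to stay longer than B3-C9. The forecaster judged the transition state central because boron should sit almost equidistant from the two termini.

B: Now the calculation. How high is the step?

A: Barriers are counted from the reactant at its lowest located minimum; unless something else is named they are given in free energy (low modes after Grimme, 1 M), in the gas phase, at ωB97M-V/def2-TZVP//B3LYP-D3(BJ)/def2-SVP. The calculation gives a 16.1 kcal/mol barrier in free energy (low modes after Grimme, 1 M) above the reactant at its lowest located minimum at ωB97M-V/def2-TZVP//B3LYP-D3(BJ)/def2-SVP in the gas phase. The blind forecast of 16.0 kcal/mol for the barrier in free energy (low modes after Grimme, 1 M) above the reactant at its lowest located minimum at ωB97M-V/def2-TZVP//B3LYP-D3(BJ)/def2-SVP in the gas phase lies 0.1 kcal/mol under the calculated value and counts as a hit. For the step as a whole there is a reaction energy in free energy (low modes after Grimme, 1 M) between the separate, relaxed molecules of the two sides at ωB97M-V/def2-TZVP//B3LYP-D3(BJ)/def2-SVP in the gas phase that comes to 0.6 kcal/mol.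

B: What kind of path joins the two ends?

A: The path has a single stage, with a single imaginary frequency of 225i cm-1 at the saddle point.

B: And the new bond to boron?

A: The optimised structure has B3-C2 measuring 1.76 Å at the transition state, against B3-C2 measuring 1.59 Å at the product end of the path. The blind forecast of 2.20 Å for B3-C2 at the transition state is 0.44 Å longer than the calculated value.

B: The bond that boron gives up?

A: Here the computed geometry has B3-C9 measuring 1.87 Å, against B3-C9 measuring 1.59 Å at the reactant end of the path. The blind forecast of 2.05 Å for B3-C9 at the transition state is 0.18 Å longer than the calculated value.

B: Side by side?

A: B3-C2 at the transition state, 1.76 Å, is shorter than B3-C9, 1.87 Å. The blind forecast that B3-C2 would stay longer than B3-C9 does not hold.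

B: What moves in the imaginary mode?

A: B3-C2 makes up 31% of the stretching of the two forming and breaking bonds in the imaginary mode, and B3-C9 makes up 69% of the stretching of the two forming and breaking bonds in the imaginary mode.

B: How far has each bond come?

A: By bond order is meant the Wiberg bond order in the IAO basis, by charge the IAO charge, at B3LYP-D3(BJ)/def2-SVP. Boron shows a bond order of 0.64 for B3-C2 at the transition state and a bond order of 0.54 for B3-C9. Along the carbon chain there are a bond order of 1.33 for C9-C6 and a bond order of 1.20 for C6-C2. B3-C2 stands at 66% of its change in bond order, and B3-C9 stands at 45% of its change in bond order. At the transition state, B3-C9 is less advanced than B3-C2. On average the two forming and breaking bonds stand at 56% of their change in bond order at the transition state.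

B: Where does that put the saddle point?

A: The blind forecast that the transition state would be central holds: the saddle point is central.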